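The bonds to be made and broken can be read from the drawn reaction, `C[N+:4]([B-:9](F)(F)[CH2:7][C:6](c1cccnc1)=[CH2:2])=[CH2:5]>>C[N:4]([B:9](F)F)[CH2:5][CH2:2][C:6](c1cccnc1)=[CH2:7]`: C2-C5 forms and C7-B9 breaks. The step drawn here, read from left to right, is a transfer of the allyl group from boron to the imine carbon within the adduct of an allylborane with an imine, over a ring of six, giving an aminoborane. In the reactant, B9 bears two fluorine atoms and is joined to C7 and to N4, while N4 carries a methyl group and a double bond to C5. B9 holds the formal negative charge and N4 the formal positive one. C7 is attached to C6, which bears the pyridine ring and a double bond to C2. The drawn product shows the rest of the change: N4-C5 drops to a single bond, C2-C6 drops to a single bond, and C6-C7 rises to a double bond. No formal charge remains in the product. At the saddle point, C2, C5, N4, B9, C7 and C6 form a ring of six atoms, in a chair.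

The saddle point and the minima on both sides were optimised at B3LYP-D3(BJ)/def2-SVP in the gas phase, and each other level named below is a single point on those geometries. How high is the barrier at the level of the geometry? What do the two other levels give for this one saddle point? How far do their values lie from the first? Unless the sentence names something else, read every energy as electronic energy at B3LYP-D3(BJ)/def2-SVP in the gas phase and every barrier as measured from the reactant at its lowest located minimum.

The reference value for this step is a 4.2 kcal/mol barrier at B3LYP-D3(BJ)/def2-SVP in the gas phase, in electronic energy, above the reactant at its lowest located minimum. The single point that changes the basis set gives a 3.5 kcal/mol barrier at B3LYP-D3(BJ)/6-31G(d)//B3LYP-D3(BJ)/def2-SVP in the gas phase, in electronic energy, above the reactant at its lowest located minimum. On that same basis set, the single point with the other functional gives a 5.8 kcal/mol barrier at M06-2X/6-31G(d)//B3LYP-D3(BJ)/def2-SVP in the gas phase, in electronic energy, above the reactant at its lowest located minimum.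

Now the reaction energies, in the same order of levels. The optimised structures yield a reaction energy of -22.7 kcal/mol at B3LYP-D3(BJ)/def2-SVP in the gas phase, in electronic energy, between the reactant and the product, each at its lowest located minimum. The single point that changes the basis set brings a reaction energy of -23.5 kcal/mol at B3LYP-D3(BJ)/6-31G(d)//B3LYP-D3(BJ)/def2-SVP in the gas phase, in electronic energy, between the reactant and the product, each at its lowest located minimum. The remaining single point brings a reaction energy of -24.1 kcal/mol at M06-2X/6-31G(d)//B3LYP-D3(BJ)/def2-SVP in the gas phase, in electronic energy, between the reactant and the product, each at its lowest located minimum.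

What remains is the size of each shift in the barrier, taken level by level. With B3LYP-D3(BJ)/def2-SVP as the reference, B3LYP-D3(BJ)/6-31G(d)//B3LYP-D3(BJ)/def2-SVP moves the barrier, counted from the reactant at its lowest located minimum, by no more than 0.7 kcal/mol, in electronic energy in the gas phase: the two values count as about the same. The remaining level is set against the same reference. With B3LYP-D3(BJ)/def2-SVP as the reference, M06-2X/6-31G(d)//B3LYP-D3(BJ)/def2-SVP gives a barrier, counted from the reactant at its lowest located minimum, that is 1.6 kcal/mol higher, in electronic energy in the gas phase.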